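Hydrogen member, then trifluoromethyl member: `C[N+:2](=[CH2:4])[C-:6](C#N)[CH:5]=[O:8]>>C[N:2]1[CH2:4][O:8][CH:5]=[C:6]1C#N` and `C[N+:2](=[CH2:4])[C-:6](C#N)[C:5](C(F)(F)F)=[O:8]>>C[N:2]1[CH2:4][O:8][C:5](C(F)(F)F)=[C:6]1C#N`. Taken from left to right as drawn, each of the two reactions is a ring closure of an acyl azomethine ylide to a 4-oxazoline.

Same in both: the reacting atoms N2, C4, C6, C5 and O8, and the one new sigma connection that the drawing adds. Left-hand side, either member: an open chain. N2 carries a methyl group and the formal plus charge, is double-bonded to the methylene carbon C4 and single-bonded to C6. C6 carries the formal minus charge and the cyano group, and is single-bonded to the carbonyl carbon C5, whose oxygen is O8. Right-hand side, either member: a neutral molecule with a five-membered ring. The ring runs N2, C4, O8, C5, C6 and back to N2. New on the right: C4-O8 forms and closes the ring, and C6-C5 rises to a double bond. Gone from the left: the double bonds, as N2-C4 drops to a single bond and C5-O8 drops to a single bond. No atom pair loses its connection, and both formal charges disappear. The one changed group stands on C5: a hydrogen atom in the hydrogen member, a trifluoromethyl group in the trifluoromethyl member. C5 is itself an atom whose bonds change. On the left the group sits directly on the carbonyl carbon, on the right directly on the ring carbon between O8 and C6.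

In the solvent model no structure is relaxed again: reactants and products stand as optimised in the gas phase; both reaction energies are defined alike: the difference between the reactant and the product, each at its lowest located minimum, with the left-hand side subtracted; only the medium changes; the reaction energies stay electronic and at B3LYP-D3(BJ)/def2-SVP; reaction energies are ranked with their signs, the more negative being the lower, and not ranked at 1.0 kcal/mol or less apart.

The hydrogen member has a reaction energy of -0.3 kcal/mol in the gas phase, the trifluoromethyl member one of -1.4 kcal/mol; the difference comes to 1.1 kcal/mol, and the lower value belongs to the trifluoromethyl member.

For the reaction energy in a conductor-like polarizable continuum model of acetonitrile the calculation returns 3.9 kcal/mol for the hydrogen member and 4.4 kcal/mol for the trifluoromethyl member: a difference of 0.5 kcal/mol, too close to call.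

The trifluoromethyl member's reaction energy less the hydrogen member's equals the energy of an exchange on paper, in which the trifluoromethyl member's reaction runs forwards and the hydrogen member's backwards.

The hydrogen member's reaction energy shifts by +4.2 kcal/mol between the gas phase and the conductor-like model of acetonitrile; the trifluoromethyl member's shifts by +5.8 kcal/mol: the difference goes from -1.1 kcal/mol to +0.5 kcal/mol, a change of 1.6 kcal/mol.

For this class the count runs over 30 pairs, which draw on 33 reactions: one reaction energy shifts by 4.0 kcal/mol and a pair's difference by 0.6 kcal/mol (median sizes); in eight pairs out of ten the difference changes by 0.7 kcal/mol at most; ranking is possible in the gas phase for 23 pairs: in the conductor-like model of acetonitrile the ranking comes out the same in 21, opposite in none, too close to call in 2; this pair is one of the pairs counted for the class.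

Given a further pair from this class, the difference in the gas phase serves as the estimate in the conductor-like model of acetonitrile, to within 0.7 kcal/mol eight times out of ten; the lower member stays the lower in 21 of 23 pairs that can be ranked; one reaction energy alone shifts by 4.0 kcal/mol in the median, at least double the 0.6 kcal/mol of a difference; agreement between the two settings is counted; the accuracy of the continuum model is a separate matter.

In this pair the difference changes by 1.6 kcal/mol, outside the rule's 0.7 kcal/mol; in the gas phase the lower reaction energy belongs to the trifluoromethyl member; in the conductor-like model of acetonitrile the call is too close.

How often such an estimate holds was counted on some computed cases of the class; for further cases it may hold less often.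

B3LYP-D3(BJ)/def2-SVP puts the gas-phase reaction energies too high: on the same geometries ωB97M-V/def2-TZVP gives -7.3 kcal/mol for the hydrogen member and -6.4 kcal/mol for the trifluoromethyl member. By those values the two reaction energies are too close to rank. In acetonitrile, by the same solvent shifts as above, they become -3.1 kcal/mol for the hydrogen member and -0.6 kcal/mol for the trifluoromethyl member, so there the hydrogen member has the lower reaction energy. In acetonitrile the step for the hydrogen member is therefore downhill, not uphill.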